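Exam question: what barrier and what reaction energy does the step below have at each level of theory, when the structures all come from the optimisation at a single level?

The step as drawn is `c1ccc([CH:1]=[N+:7]=[N-:8])cc1.CS[C:6]#[C:9]C>>CS[C:6]1=[C:9](C)[N:8]=[N:7][C@@H:1]1c1ccccc1`. On the left, C1 carries a phenyl group and a hydrogen, and it is bonded to N7, which bears the positive formal charge; N8 stands at the end of the chain and bears the negative one. On the alkyne, C6 carries a methylthio group and C9 carries a methyl group. On the right, C1 is bonded to C6 and N8 to C9, so C1-C6 forms, N8-C9 forms, and a ring of five atoms closes in the drawn product. C1-N7 drops to a single bond, and C6-C9 drops from a triple to a double bond. The phenyl, methylthio and methyl groups stay on their atoms.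

The step drawn here, read from left to right, is a 1,3-dipolar cycloaddition of a diazo compound to an alkyne.

The saddle point and the minima on both sides were optimised at B3LYP-D3(BJ)/def2-SVP, and every other level here is a single point on those structures. At the saddle point the reacting atoms form a ring of five atoms. How high is the barrier, what is the reaction energy, and what shift does each other level bring?

Unless the sentence names something else, read every energy as electronic energy at B3LYP-D3(BJ)/def2-SVP in the gas phase and every barrier as measured from the separated molecules. The optimisation's own energies give a barrier of 12.1 kcal/mol at B3LYP-D3(BJ)/def2-SVP in the gas phase, in electronic energy, above the separated molecules. For the reaction as a whole they give a reaction energy of -51.6 kcal/mol at B3LYP-D3(BJ)/def2-SVP in the gas phase, in electronic energy, between the separate, relaxed molecules of the two sides.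

The other levels can be taken by name, one basis set after another within each name. The next single point yields a barrier of 21.2 kcal/mol at B3LYP/def2-SVP//B3LYP-D3(BJ)/def2-SVP in the gas phase, in electronic energy, above the separated molecules. The reaction there comes to a reaction energy of -41.0 kcal/mol at B3LYP/def2-SVP//B3LYP-D3(BJ)/def2-SVP in the gas phase, in electronic energy, between the separate, relaxed molecules of the two sides. Set against B3LYP-D3(BJ)/def2-SVP, B3LYP/def2-SVP//B3LYP-D3(BJ)/def2-SVP raises the barrier, counted from the separated molecules, by 9.1 kcal/mol; both barriers are in electronic energy in the gas phase.

Two basis sets come next under one name. With the first of them the calculation has a barrier of 11.8 kcal/mol at PBE0-D3(BJ)/def2-SVP//B3LYP-D3(BJ)/def2-SVP in the gas phase, in electronic energy, above the separated molecules. Its figure for the reaction is a reaction energy of -59.6 kcal/mol at PBE0-D3(BJ)/def2-SVP//B3LYP-D3(BJ)/def2-SVP in the gas phase, in electronic energy, between the separate, relaxed molecules of the two sides. Set against B3LYP-D3(BJ)/def2-SVP, PBE0-D3(BJ)/def2-SVP//B3LYP-D3(BJ)/def2-SVP moves the barrier, counted from the separated molecules, by 0.3 kcal/mol: the two values count as about the same; both barriers are in electronic energy in the gas phase. The second basis set yields a barrier of 13.8 kcal/mol at PBE0-D3(BJ)/def2-TZVP//B3LYP-D3(BJ)/def2-SVP in the gas phase, in electronic energy, above the separated molecules. The reaction stands at a reaction energy of -56.0 kcal/mol at PBE0-D3(BJ)/def2-TZVP//B3LYP-D3(BJ)/def2-SVP in the gas phase, in electronic energy, between the separate, relaxed molecules of the two sides. Set against B3LYP-D3(BJ)/def2-SVP, PBE0-D3(BJ)/def2-TZVP//B3LYP-D3(BJ)/def2-SVP raises the barrier, counted from the separated molecules, by 1.7 kcal/mol; both barriers are in electronic energy in the gas phase.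

The last name also comes with two basis sets. The calculation arrives at a barrier of 16.8 kcal/mol at ωB97X-D/6-311+G(d,p)//B3LYP-D3(BJ)/def2-SVP in the gas phase, in electronic energy, above the separated molecules. For the reaction it has a reaction energy of -55.7 kcal/mol at ωB97X-D/6-311+G(d,p)//B3LYP-D3(BJ)/def2-SVP in the gas phase, in electronic energy, between the separate, relaxed molecules of the two sides. Set against B3LYP-D3(BJ)/def2-SVP, ωB97X-D/6-311+G(d,p)//B3LYP-D3(BJ)/def2-SVP raises the barrier, counted from the separated molecules, by 4.7 kcal/mol; both barriers are in electronic energy in the gas phase. The remaining level yields a barrier of 19.0 kcal/mol at ωB97X-D/def2-TZVP//B3LYP-D3(BJ)/def2-SVP in the gas phase, in electronic energy, above the separated molecules. Its reaction figure is a reaction energy of -52.0 kcal/mol at ωB97X-D/def2-TZVP//B3LYP-D3(BJ)/def2-SVP in the gas phase, in electronic energy, between the separate, relaxed molecules of the two sides. Set against B3LYP-D3(BJ)/def2-SVP, ωB97X-D/def2-TZVP//B3LYP-D3(BJ)/def2-SVP raises the barrier, counted from the separated molecules, by 6.9 kcal/mol; both barriers are in electronic energy in the gas phase.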